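`O=[C:5]=[CH:1]Br.C1COC([CH:9]=[O:4])O1`

Two new bonds form in this reaction, C1-C9 and C5-O4, and in the same step C1-C5 drops to a single bond and C9-O4 drops to a single bond. The whole change, with its labels, is `O=[C:5]=[CH:1]Br.C1COC([CH:9]=[O:4])O1>>O=[C:5]1[C@H:1](Br)[C@@H:9](C2OCCO2)[O:4]1`. One partner is bromoketene, `O=[C:5]=[CH:1]Br`. Its central carbon, C5, carries the doubly bonded oxygen and is doubly bonded to C1 as well. The end carbon, C1, carries one bromine and one hydrogen. The other partner is an aldehyde, `C1COC([CH:9]=[O:4])O1`. Its formyl carbon, C9, is doubly bonded to O4 and carries one hydrogen. The third bond of C9 goes to the acetal carbon of a dioxolane ring. That ring is five-membered and consists of two oxygen atoms, two methylene carbons and the acetal carbon, which lies between the two oxygen atoms and carries one hydrogen. The product, `O=[C:5]1[O:4][C@H:9](C2OCCO2)[C@H:1]1Br`, is a beta-lactone, a four-membered ring of three carbons and one oxygen. Going round this ring, the atoms are C5, C1, C9 and O4. In the product, C5 is the lactone carbonyl carbon and keeps its exocyclic oxygen, and O4 is the ring oxygen, with no substituent. The bromine and the hydrogen of the ketene end stay on C1. The hydrogen of the formyl group stays on C9, and so does the dioxolane ring, which comes through intact as a substituent. The bromine and the dioxolane ring therefore stand on neighbouring ring carbons, C1 and C9, and both of these carbons are stereocentres in the product as drawn.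

36 reactions that we have computed ourselves make up a card of this reaction's class: each, as drawn, a [2+2] cycloaddition of a ketene with a carbonyl compound to a beta-lactone, each with a path that joins its two ends; all of them pair a monosubstituted ketene with an aliphatic aldehyde, and vary in the group on the ketene's end carbon and in the group that bears the formyl group. A barrier counts from the separated molecules; all energies are electronic, at ωB97M-V/def2-TZVP//B3LYP-D3(BJ)/def2-SVP in the gas phase. From 11.7 kcal/mol to 22.3 kcal/mol run the middle eight tenths of the card's barriers; the median of all is 17.1 kcal/mol. As an estimate for a member left out, the median of the others has a mean absolute error of 3.3 kcal/mol; for 44% of the members it lies within two kcal/mol. Made without this reaction, the estimate is 17.2 kcal/mol. The calculation gives a barrier of 15.7 kcal/mol. That lies inside the span of the card's middle eight tenths. The estimate came out 1.5 kcal/mol too high, a miss smaller than the card's mean error of 3.3 kcal/mol. At the saddle point, for C1-C9 the card's middle eight tenths run from 2.17 Å to 2.48 Å, the card's estimate is 2.31 Å, the calculated length 2.20 Å; for C5-O4 the card's middle eight tenths run from 1.66 Å to 1.99 Å, the card's estimate is 1.87 Å, the calculated length 1.90 Å. Judged by how far the bond changes have come, the transition state is early.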